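`C[C:10](=[O:9])[C:1](C1CCCC1)=[C:4]=[O:6].C[C:3]#[CH:7]>>C[c:10]1[o:9][c:3](C)[cH:7][c:4](=[O:6])[c:1]1C1CCCC1`

`COC(OC)[C:1](=[C:4]=[O:6])[C:10](C)=[O:9].C[C:3]#[CH:7]>>COC(OC)[c:1]1[c:4](=[O:6])[cH:7][c:3](C)[o:9][c:10]1C`

The two reactions drawn here belong to one class: read from left to right, each is a [4+2] cycloaddition of an alpha-oxoketene with an alkyne to a 4H-pyran-4-one.

The cyclopentyl member and the dimethoxymethyl member share one partner, propyne, whose triple bond C3-C7 carries a methyl group on C3 and a hydrogen on C7. They also share the reacting framework of the other molecule: a ketene unit, with carbon C4 and oxygen O6, is joined to C1, and C1 also carries an acetyl group whose carbonyl consists of C10 and O9. In both reactions, two bonds form: O9-C3 and C4-C7. No bond is drawn as breaking. As drawn, C1-C4 drops to a single bond, O9-C10 drops to a single bond, C10-C1 rises to a double bond, and C3-C7 drops to a double bond. The new ring runs through O9, C3, C7, C4, C1 and C10, with O6 as the carbonyl oxygen on C4. Each product contains a six-membered ring with one ring oxygen. The one group that differs sits on C1: cyclopentyl in the cyclopentyl member and dimethoxymethyl in the dimethoxymethyl member. C1 belongs to neither new bond, but it is bonded directly to C4, an end of C4-C7. The group stays on C1 in each product.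

All barriers here come from one level, B3LYP-D3(BJ)/def2-SVP, in the gas phase; for either member a barrier is the height above the separated molecules; both kinds of energy rest on the geometries computed at B3LYP-D3(BJ)/def2-SVP, and the harmonic frequencies are computed there too; gaps of 1.0 kcal/mol or less are left uncalled; a free energy here means 298.15 K and an ideal gas at 1 atm for every molecule; at the saddle point the two molecules move as one: of two molecules' translation and rotation only one molecule's is left, and the free energy counts that loss where the electronic energy does not. In electronic energy the barrier is 16.3 kcal/mol for the cyclopentyl member and 13.7 kcal/mol for the dimethoxymethyl member; the gap is 2.6 kcal/mol, and the lower barrier is the dimethoxymethyl member's. The cyclopentyl member's barrier stands at 28.3 kcal/mol and the dimethoxymethyl member's at 26.9 kcal/mol in free energy; between the two lies a gap of 1.4 kcal/mol, the dimethoxymethyl member being the lower. The barriers move by +12.0 kcal/mol for the cyclopentyl member and by +13.2 kcal/mol for the dimethoxymethyl member between electronic energy and free energy; the dimethoxymethyl member's barrier less the cyclopentyl member's makes a gap of -2.6 kcal/mol before the change and of -1.4 kcal/mol after, a move of 1.2 kcal/mol. With 301 pairs of 218 reactions of this class counted, the sizes of the moves have these medians: 12.7 kcal/mol for a barrier, 0.5 kcal/mol for a gap; for eight of ten gaps the move is 0.8 kcal/mol or less; 196 of the pairs have a gap that is called in electronic energy: in free energy the order is kept in 170 of these, turned round in none and too close to call in 26; this pair is one of those counted. Turning to a further pair of the class, the estimate of the gap in free energy is the gap in electronic energy, to within 0.8 kcal/mol in eight cases of ten; against a gap's 0.5 kcal/mol, a barrier's own median move is 12.7 kcal/mol: twice as much or more; none of these numbers says how accurate the harmonic treatment is. With 1.2 kcal/mol, the move of this pair's gap lies beyond the allowance of 0.8 kcal/mol; and the order stands: the lower barrier is the dimethoxymethyl member's in electronic energy and in free energy.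

How often such an estimate holds was counted on some computed cases of the class; for further cases it may hold less often.

Outside that comparison, on the same geometries, the more reliable ωB97M-V/def2-TZVP gives electronic barriers of 22.8 kcal/mol for the cyclopentyl member and 20.8 kcal/mol for the dimethoxymethyl member.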